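The reaction as drawn is `CC[N+:1](=[CH2:8])[O-:7].CCC(=O)[C:5](C)=[CH2:3]>>CCC(=O)[C@@:5]1(C)[CH2:8][N:1](CC)[O:7][CH2:3]1`. On the left, N1 carries an ethyl group, O7 and the methylene carbon C8. In the other reactant, C5 carries a methyl group and a propanoyl group and is doubly bonded to the methylene end C3. As drawn, from left to right, this step is a 1,3-dipolar cycloaddition of a nitrone to an alkene. The drawing asks for two new bonds: C8-C5 forms at the carbon with the two groups, and O7-C3 forms at the methylene end. C8-N1 and C5-C3 each drop to a single bond. The product is a five-membered ring of N1, O7, C3, C5 and C8, with the methyl and propanoyl groups both on C5.

The saddle point and the minima on both sides were optimised at B3LYP-D3(BJ)/def2-SVP. At the saddle point the reacting atoms form a ring of five atoms, and its shape is endo, with the propanoyl carbonyl group s-cis to the reacting C5-C3 double bond. Every other level here is a single point on those structures. How high does the saddle point stand above the two separated molecules, and what reaction energy goes with the closed ring? How far do these numbers differ from level to level?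

Unless the sentence names something else, read every energy as electronic energy at B3LYP-D3(BJ)/def2-SVP in the gas phase and every barrier as measured from the separated molecules. For the saddle point, the calculation gives a 3.1 kcal/mol barrier in electronic energy above the separated molecules at B3LYP-D3(BJ)/def2-SVP in the gas phase. The step as a whole comes with a reaction energy of -26.2 kcal/mol in electronic energy between the separate, relaxed molecules of the two sides at B3LYP-D3(BJ)/def2-SVP in the gas phase.

The first single point is taken at M06-2X/6-31G(d). What barrier and what reaction energy does this level give? The saddle point stands at a 3.9 kcal/mol barrier in electronic energy above the separated molecules at M06-2X/6-31G(d)//B3LYP-D3(BJ)/def2-SVP in the gas phase. The ring comes with a reaction energy of -36.3 kcal/mol in electronic energy between the separate, relaxed molecules of the two sides at M06-2X/6-31G(d)//B3LYP-D3(BJ)/def2-SVP in the gas phase. From B3LYP-D3(BJ)/def2-SVP to M06-2X/6-31G(d)//B3LYP-D3(BJ)/def2-SVP the barrier, counted from the separated molecules, moves by 0.8 kcal/mol: the two values count as about the same; both barriers are in electronic energy in the gas phase.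

The second single point is taken at ωB97X-D/def2-TZVP, on the same structures. Here the saddle point stands at a 10.6 kcal/mol barrier in electronic energy above the separated molecules at ωB97X-D/def2-TZVP//B3LYP-D3(BJ)/def2-SVP in the gas phase. For the ring, the single points yield a reaction energy of -27.0 kcal/mol in electronic energy between the separate, relaxed molecules of the two sides at ωB97X-D/def2-TZVP//B3LYP-D3(BJ)/def2-SVP in the gas phase. From B3LYP-D3(BJ)/def2-SVP to ωB97X-D/def2-TZVP//B3LYP-D3(BJ)/def2-SVP the barrier, counted from the separated molecules, rises by 7.5 kcal/mol; both barriers are in electronic energy in the gas phase.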